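On seeing `C[C:3](=[O:7])[C:10](C(F)F)=[C:8]=[O:2].C1C[C:5](=[O:1])C1>>C[C:3]1=[C:10](C(F)F)[C:8](=[O:2])[O:1][C:5]2(CCC2)[O:7]1`, the forecaster pictured a chain of four atoms running from O7 through C3 and C10 to C8, closing on the two atoms C5 and O1. As drawn, from left to right, this step is a [4+2] cycloaddition of an alpha-oxoketene with a carbonyl compound to a 1,3-dioxin-4-one. Partner A is `C[C:3](=[O:7])[C:10](=[C:8]=[O:2])C(F)F`, which bears O2, C3, O7, C8 and C10, and partner B is `[O:1]=[C:5]1CCC1`, which bears O1 and C5. Partner A carries a methyl group on C3 and a difluoromethyl group on C10. Two bonds form, O7-C5 and C8-O1. In the same step C5-O1 drops to a single bond, O7-C3 drops to a single bond and C10-C8 drops to a single bond, while C3-C10 rises to a double bond. The product as drawn holds a six-membered ring that shares one carbon with a four-membered ring.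

The forecaster reasoned that the central ketene carbon C8 was the most electrophilic site in the system and that the lone pair of O1 was the natural nucleophile. It expected C8-O1 to be the advanced bond at the transition state. The forecaster expected O7-C5 to lag, since a weakly nucleophilic oxygen of enol type would have to add to a carbonyl carbon. The forecaster reasoned that the difluoromethyl group on C10 would make C8 still more electrophilic. It reasoned that the carbonyl carbon C5 should pass readily from trigonal to tetrahedral in its four-membered ring, which should ease the addition further. The forecaster guessed a single figure for the barrier above the complex of the two partners. The forecaster guessed a length for each forming bond and expected O7-C5 to be the longer of the two. The forecaster concluded that the transition state would be central, roughly midway between the complex and the product.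

The geometry of the saddle point is the natural place to begin. The optimised structure shows a C8-O1 distance of 2.03 Å at the transition state. The forecast of 1.95 Å for C8-O1 was 0.08 Å too short, which counts as a hit. The other forming bond shows an O7-C5 distance of 2.41 Å. The forecast of 2.35 Å for O7-C5 was 0.06 Å too short, which counts as a hit. For comparison, the product has an O7-C5 distance of 1.43 Å at the product end of the path and a C8-O1 distance of 1.37 Å.

Distances alone give an incomplete account of how far the electrons have moved. The charges are IAO charges and the bond orders are of Wiberg's kind, in the IAO basis, at B3LYP-D3(BJ)/def2-SVP. In these terms the saddle point has O7-C5 with a bond order of 0.06 at the transition state and C8-O1 with a bond order of 0.24. Among the bonds already present, the calculation has C3-C10 with a bond order of 1.10, O7-C3 with a bond order of 1.72 and C10-C8 with a bond order of 1.45. The remaining two are C5-O1 with a bond order of 1.73 and C8-O2 with a bond order of 2.02. The charges on the four atoms of the forming bonds can each be read at two points of the path. C8 carries 0.52 e on C8 at the reactant end of the path, then 0.48 e on C8 at the transition state. O1 carries -0.40 e on O1 at the reactant end of the path, then -0.35 e on O1 at the transition state. C5 carries 0.40 e on C5 at the reactant end of the path, then 0.43 e on C5 at the transition state. O7 carries -0.46 e on O7 at the reactant end of the path, then -0.46 e on O7 at the transition state. Progress along the path can be stated bond by bond: O7-C5 stands at 6% of its change in bond order, and C8-O1 stands at 24% of its change in bond order. The two forming bonds have made 15% of their change in bond order on average. The blind forecast that the transition state would be central does not hold: the transition state is early.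

The energies remain. The level is ωB97M-V/def2-TZVP//B3LYP-D3(BJ)/def2-SVP in the gas phase and the energies are given in electronic energy, unless something else is named; a barrier is counted from the complex of the two partners. The frontier orbitals of partner A include the HOMO of partner A at -7.4 eV at B3LYP-D3(BJ)/def2-SVP and the LUMO of partner A at -2.1 eV at B3LYP-D3(BJ)/def2-SVP. Those of partner B include the HOMO of partner B at -6.8 eV at B3LYP-D3(BJ)/def2-SVP and the LUMO of partner B at -0.8 eV at B3LYP-D3(BJ)/def2-SVP. The gap from the HOMO of partner A to the LUMO of partner B at B3LYP-D3(BJ)/def2-SVP, 6.6 eV, is larger than the gap from the HOMO of partner B to the LUMO of partner A at B3LYP-D3(BJ)/def2-SVP, 4.7 eV. The energy account of the saddle point opens with 15.3 kcal/mol of electronic energy to distort partner A into its transition-state shape at B3LYP-D3(BJ)/def2-SVP in the gas phase. Beside it stands 1.1 kcal/mol of electronic energy to distort partner B into its transition-state shape at B3LYP-D3(BJ)/def2-SVP in the gas phase. Against these stands an electronic interaction energy of -18.4 kcal/mol between the two distorted partners at the transition state at B3LYP-D3(BJ)/def2-SVP in the gas phase. Across the whole step the calculation arrives at a reaction energy in electronic energy between the minima at the two ends of the path at ωB97M-V/def2-TZVP//B3LYP-D3(BJ)/def2-SVP in the gas phase that comes to -25.1 kcal/mol. The height of the saddle point comes out as an 8.8 kcal/mol barrier in electronic energy above the complex of the two partners at ωB97M-V/def2-TZVP//B3LYP-D3(BJ)/def2-SVP in the gas phase. The blind forecast of 14.0 kcal/mol for the barrier in electronic energy above the complex of the two partners at ωB97M-V/def2-TZVP//B3LYP-D3(BJ)/def2-SVP in the gas phase was 5.2 kcal/mol too high.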